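Question: the rearrangement of `[CH2:3]=[C:5]([CH2:2][O:6][C:4](=[CH2:1])OC)OC(C)C` into `C=C(CCC(=O)OC)OC(C)C` can run through a boat or a chair transition state, so how do the two paths compare in their bonds and barriers?

The bonds change in a ring of six reacting atoms: C1, C4, O6, C2, C5 and C3. The full labelled reaction is `CO[C:4]([O:6][CH2:2][C:5](OC(C)C)=[CH2:3])=[CH2:1]>>CO[C:4](=[O:6])[CH2:1][CH2:3][C:5](OC(C)C)=[CH2:2]`, and the reactant itself is an open chain, `CO[C:4]([O:6][CH2:2][C:5](OC(C)C)=[CH2:3])=[CH2:1]`. C4 bears the methoxy group, O6 and a double bond to the methylene carbon C1. O6 is joined to the methylene carbon C2, and C2 to C5, which bears the isopropoxy group and a double bond to the methylene carbon C3. The chain from C1 to C3 runs through C4, O6, C2 and C5, so C1 and C3 are its two ends, and joining them closes the ring.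

One bond forms and one breaks: C1-C3 forms and O6-C2 breaks. In the same step, C4-O6 rises to a double bond and C2-C5 rises to a double bond, while C1-C4 drops to a single bond and C5-C3 drops to a single bond. The product carries a methyl ester group, linked through C1 and C3 to C5, which still bears the isopropoxy group.

Both paths make and break these same bonds, and the fork lies in the shape of the ring at the transition state, boat on one path and chair on the other. Three questions are open. How far has each bond come at each transition state? How high is each barrier? What sets the two transition states apart?

To put a scale on the first question: bond orders are Wiberg bond orders in the IAO basis, at B3LYP-D3(BJ)/def2-SVP. Take the boat path, where the calculation finds that O6-C2 has covered 53% of the way to its product bond order at the boat transition state. Which of the two bonds has moved further at this saddle point, the one being made or the one being lost? At the boat transition state, O6-C2 is further along than C1-C3.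

Now the chair path, through a ring of the same six atoms. Here the optimised structure tells us that O6-C2 has covered 46% of the way to its product bond order at the chair transition state. The same question applies to this saddle point, and at the chair transition state, C1-C3 is less advanced than O6-C2. Where do the two saddle points stand on the way from reactant to product? The transition state is early in both paths.

Next come the energies, and energies are given in electronic energy at ωB97M-V/def2-TZVP//B3LYP-D3(BJ)/def2-SVP in the gas phase, unless something else is named, and a barrier is counted from the reactant at its lowest located minimum. Both paths link the same two structures. For the overall change, the calculation has that the reaction energy in electronic energy between the separate, relaxed molecules of the two sides at ωB97M-V/def2-TZVP//B3LYP-D3(BJ)/def2-SVP in the gas phase on the boat path, -38.2 kcal/mol, and that on the chair path, -38.2 kcal/mol, are about the same.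

How high are the two barriers? In the calculation, from the boat path to the chair path the barrier in electronic energy above the reactant at its lowest located minimum at ωB97M-V/def2-TZVP//B3LYP-D3(BJ)/def2-SVP in the gas phase goes down by 1.3 kcal/mol, from 30.9 kcal/mol to 29.6 kcal/mol. With both barriers in hand, the chair path is favoured over the boat path, of the paths computed.

What sets the two transition states apart? Set side by side, the two paths are about the same in the mean share of their change in bond order that the two forming and breaking bonds have made, the share of its change in bond order that C1-C3 has made and the synchronicity, all at the transition state. And the breaking bond on its own? The share of its change in bond order that O6-C2 has made at the boat transition state, 53%, is larger than that at the chair transition state, 46%.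

One comparison remains, the barriers at the level used for the geometries. The barrier in electronic energy above the reactant at its lowest located minimum at B3LYP-D3(BJ)/def2-SVP in the gas phase on the boat path, 24.3 kcal/mol, and that on the chair path, 23.9 kcal/mol, are about the same.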